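Which bonds are new and which are gone when the two molecules of `CC(=O)[C:9]#[N+:1][S-:6].CCC[C:8]#[N:3]>>CCC[c:8]1[s:6][n:1][c:9](C(C)=O)[n:3]1` join?

The step drawn here, read from left to right, is a 1,3-dipolar cycloaddition of a nitrile sulfide to a cyano group.

The nitrile sulfide carries an acetyl group on C9, the carbon end of its C9-N1 triple bond; N1 bears a formal positive charge and the terminal sulfur S6 a formal negative one. The partner is butanenitrile: a propyl group sits on the cyano carbon C8, and N3 is the terminal nitrogen of that triple bond, with no formal charge. The product is one neutral molecule built on a five-membered ring that contains one sulfur, two nitrogens and two carbons. Two bonds are new in it: C9-N3 forms between the acetyl-bearing carbon and the cyano nitrogen, and S6-C8 forms between the sulfur and the propyl-bearing carbon. No bond is drawn as broken outright. Both carbon-nitrogen triple bonds of the left side are gone: each of these two atom pairs is joined by a ring bond on the right. The formal charges on N1 and S6 are gone from the right side as well.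

A single level serves throughout, B3LYP-D3(BJ)/def2-SVP in the gas phase, for geometries and harmonic frequencies too; both reaction energies are differences between the separate, relaxed molecules of the two sides, product side less reactant side; in this class two molecules become one; each species counts as an ideal gas at 1 atm, 298.15 K. The electronic reaction energy of this step, -51.9 kcal/mol, becomes -35.0 kcal/mol in free energy: the correction amounts to +16.9 kcal/mol. +14.4 kcal/mol is the entropy term by itself: two freely moving molecules have become one, which trades translation and rotation for vibration; the remaining +2.5 kcal/mol of the correction comes from zero-point energy and thermal enthalpy. Whatever the class, over 22,021 computed steps in which two molecules become one, the largest with 28 non-hydrogen atoms, +18.1 kcal/mol is the median correction, and from +16.1 kcal/mol to +19.7 kcal/mol lie four in five; for a similar step of a class not counted here: add 18.1 kcal/mol to its electronic reaction energy; margin 2.0 kcal/mol. The margin is too narrow for some kinds of joining, though, whose correction is only about 15 kcal/mol. The 61 steps counted for this class have their median correction at +17.4 kcal/mol, and four in five of the corrections lie between +16.4 kcal/mol and +18.3 kcal/mol; the step told here stands inside that range. The finer rule puts the reaction energy in free energy of a further step of the class at its electronic reaction energy plus 17.4 kcal/mol, margin 1.0 kcal/mol, that range's farthest reach from its median; what the margin covers is the correction's spread, not the error of a reaction energy. The coarser rule, worked on this step, gives -33.8 kcal/mol where the calculation has -35.0 kcal/mol: 1.2 kcal/mol apart, inside the coarser rule's margin of 2.0 kcal/mol. The class's rule, worked likewise: -51.9 kcal/mol plus 17.4 kcal/mol gives -34.5 kcal/mol, 0.5 kcal/mol from the computed -35.0 kcal/mol, inside the class's margin of 1.0 kcal/mol; here the class's rule comes nearer.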